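Student: When somebody quotes "the barrier" for this cycloaddition, which number do they mean?

Tutor: Let us look at the structures as drawn before any number. In the nitrone `C=C/[CH:1]=[N+:6](/C)[O-:4]`, C1 carries a vinyl group, N6 carries a methyl group and the formal positive charge, and O4 carries the formal negative charge. In the alkyne `COC[C:9]#[CH:3]`, C9 bears a methoxymethyl group, while C3 is the terminal carbon with only a hydrogen. To reach `C=C[C@@H:1]1[N:6](C)[O:4][CH:3]=[C:9]1COC`, C1-C9 forms and O4-C3 forms. C1-N6 drops to a single bond, and C3-C9 drops to a double bond. The product holds a five-membered ring in which the vinyl group still sits on C1.

What would one say with no computer at hand? The forecaster reasoned that pi bonds are traded for new sigma bonds, and it reasoned that this trade should release energy. It expected the vinyl group to extend the conjugation of the nitrone, which should make the nitrone somewhat less reactive. It thought that the product would give up that conjugation, so the energy release should be reduced. The forecaster judged the alkyne to be unactivated, and it expected an ordinary climb for such a pair. It also expected the ring double bond of the product to cost something.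

Now the convention: energies are given in electronic energy at ωB97M-V/def2-TZVP//B3LYP-D3(BJ)/def2-SVP in the gas phase, unless something else is named, and a barrier is counted from the separated molecules. For the saddle point the calculation finds a barrier in electronic energy above the separated molecules at ωB97M-V/def2-TZVP//B3LYP-D3(BJ)/def2-SVP in the gas phase that comes to 13.5 kcal/mol. On the height of the climb, the blind forecast of 15.0 kcal/mol for the barrier in electronic energy above the separated molecules at ωB97M-V/def2-TZVP//B3LYP-D3(BJ)/def2-SVP in the gas phase lies 1.5 kcal/mol over the calculated value and counts as a hit. The other side of the step has a reaction energy in electronic energy between the separate, relaxed molecules of the two sides at ωB97M-V/def2-TZVP//B3LYP-D3(BJ)/def2-SVP in the gas phase that comes to -46.8 kcal/mol. The blind forecast of -31.0 kcal/mol for the reaction energy in electronic energy between the separate, relaxed molecules of the two sides at ωB97M-V/def2-TZVP//B3LYP-D3(BJ)/def2-SVP in the gas phase lies 15.8 kcal/mol over the calculated value.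

Next, the starting point of the count. The two partners can form a complex before they react, and from that zero the same saddle point shows a barrier in electronic energy above the complex of the two partners at ωB97M-V/def2-TZVP//B3LYP-D3(BJ)/def2-SVP in the gas phase that comes to 18.4 kcal/mol. At the level of the geometries, counted from the complex of the two partners the barrier in electronic energy at B3LYP-D3(BJ)/def2-SVP in the gas phase is 6.4 kcal/mol higher than counted from the separated molecules. One caution: in a basis of this size each partner borrows the other's basis functions once the two are close, which lowers the complex and the transition state by a few kcal/mol against the separated molecules (basis-set superposition).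

Then the level of theory, on unchanged geometries: the barrier in electronic energy above the separated molecules in the gas phase, always with the saddle point and the minima on both sides as optimised at B3LYP-D3(BJ)/def2-SVP, comes to 9.6 kcal/mol at B3LYP-D3(BJ)/def2-SVP, 14.9 kcal/mol at ωB97X-D/6-311+G(d,p), 11.5 kcal/mol at ωB97X-D/def2-SVP and 13.5 kcal/mol at ωB97M-V/def2-TZVP. As shifts, set against B3LYP-D3(BJ)/def2-SVP, ωB97X-D/def2-SVP//B3LYP-D3(BJ)/def2-SVP raises the barrier, counted from the separated molecules, by 1.9 kcal/mol, both in electronic energy in the gas phase. With the other basis, set against B3LYP-D3(BJ)/def2-SVP, ωB97X-D/6-311+G(d,p)//B3LYP-D3(BJ)/def2-SVP raises the barrier, counted from the separated molecules, by 5.3 kcal/mol, both in electronic energy in the gas phase.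

Finally, the medium. For toluene, going from the gas phase to a conductor-like polarizable continuum model of toluene at B3LYP-D3(BJ)/def2-SVP, in electronic energy, raises the barrier, counted from the separated molecules, by 2.0 kcal/mol, and going from the gas phase to the SMD (solvation model based on density) continuum model of toluene at B3LYP-D3(BJ)/def2-SVP, in electronic energy, raises the barrier, counted from the separated molecules, by 2.0 kcal/mol. For acetonitrile, going from the gas phase to a conductor-like polarizable continuum model of acetonitrile at B3LYP-D3(BJ)/def2-SVP, in electronic energy, raises the barrier, counted from the separated molecules, by 3.6 kcal/mol, and going from the gas phase to the SMD (solvation model based on density) continuum model of acetonitrile at B3LYP-D3(BJ)/def2-SVP, in electronic energy, raises the barrier, counted from the separated molecules, by 3.2 kcal/mol.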